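What changes between the exo and the endo path when this diene meets this imine, and how high is each barrier?

Let us take it slowly and begin with the drawing. The diene is `C1C[C:6](=[CH2:2])[C:5]1=[CH2:4]`. Its two methylene ends are C2 and C4, carried by C6 and C5, and those two carbons belong to a four-membered ring. The imine is `CC/[CH:3]=[N:9]/C`. C3 bears an ethyl group and a hydrogen, N9 bears a methyl group, and the ethyl and methyl groups stand trans across the double bond. Neither partner carries a carbonyl or cyano group.

Now put the two molecules together, as drawn: `C1C[C:6](=[CH2:2])[C:5]1=[CH2:4].CC/[CH:3]=[N:9]/C>>CC[C@H:3]1[CH2:4][C:5]2=[C:6](CC2)[CH2:2][N:9]1C`. Two bonds form. C4-C3 forms, and C2-N9 forms. The ring closed in the product holds six atoms: C3, C4, C5, C6, C2 and N9. C5-C6 rises to a double bond. C3-N9 drops to a single bond. C4-C5 drops to a single bond, and C6-C2 drops to a single bond.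

Both paths make these same bonds and both lead to `CC[C@H:3]1[CH2:4][C:5]2=[C:6](CC2)[CH2:2][N:9]1C`. The fork lies in the names alone, exo and endo, and the reference group for those names is the ethyl group on C3.

What would you guess from the structures alone? The forecaster reasoned that neither partner offered a group that could favour an endo arrangement. It thought that the endo path would press the ethyl group against the inside of the diene, and that this should raise the energy. The forecaster reasoned that the exo path would turn the ethyl group outward and leave only the methyl group on N9 folded inward. The forecaster expected that the exo path would have the lower barrier. The gap was expected to be the size that one alkyl group should bring when placed inside rather than outside a forming ring.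

Now for the energies. The level is ωB97M-V/def2-TZVP//B3LYP-D3(BJ)/def2-SVP in the gas phase, the energies are given in electronic energy and a barrier is counted from the separated molecules, unless something else is named. The blind forecast that the exo path would have the lower barrier holds: the barrier in electronic energy above the separated molecules at ωB97M-V/def2-TZVP//B3LYP-D3(BJ)/def2-SVP in the gas phase on the endo path, 28.1 kcal/mol, is higher than that on the exo path, 25.6 kcal/mol. As for the size of the gap, the blind forecast of 1.5 kcal/mol for the gap by which the exo path would lie below the other, both barriers taken in electronic energy above the separated molecules at ωB97M-V/def2-TZVP//B3LYP-D3(BJ)/def2-SVP in the gas phase, came out 1.0 kcal/mol too small, which counts as a hit.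

The barrier in electronic energy above the separated molecules at ωB97M-V/def2-TZVP//B3LYP-D3(BJ)/def2-SVP in the gas phase of the endo path lies 2.5 kcal/mol above that of the exo path, and the exo path is favoured over the endo path, of the paths computed. Both paths arrive at the same drawn product, and the energy of the whole reaction belongs beside the barriers. The reaction energy in electronic energy between the separate, relaxed molecules of the two sides at ωB97M-V/def2-TZVP//B3LYP-D3(BJ)/def2-SVP in the gas phase on the exo path, -29.1 kcal/mol, and that on the endo path, -29.0 kcal/mol, are about the same.

Next, walk along each path to its transition state. For what comes now, bond orders are Wiberg bond orders in the IAO basis, at B3LYP-D3(BJ)/def2-SVP.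

On the exo path the optimised structure has lengths of 2.62 Å for C4-C3 and 1.84 Å for C2-N9 at the exo transition state. At the exo transition state, C2-N9 is further along than C4-C3. Here the two forming bonds have made 39% of their change in bond order on average at the exo transition state, and the calculation gives a synchronicity of 0.60 at the exo transition state. The exo transition state is early.

The endo path has its own geometry, with lengths of 2.18 Å for C4-C3 and 2.06 Å for C2-N9 at the endo transition state. C2-N9 and C4-C3 are about equally far along at the endo transition state. Here the two forming bonds have made 43% of their change in bond order on average at the endo transition state, and the structure comes to a synchronicity of 0.97 at the endo transition state. The endo transition state is central.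

Now lay the two transition states side by side, one question at a time. On the progress of the forming bonds, the mean share of their change in bond order that the two forming bonds have made at the exo transition state, 39%, and that at the endo transition state, 43%, are about the same. On how evenly the two bonds share that progress, the synchronicity at the exo transition state, 0.60, is smaller than that at the endo transition state, 0.97.

One further pair of barriers belongs here, from the method that supplied the geometries. The barrier in electronic energy above the separated molecules at B3LYP-D3(BJ)/def2-SVP in the gas phase on the exo path, 19.1 kcal/mol, is lower than that on the endo path, 21.7 kcal/mol.

And the C4-C3 distance at the transition state, does it go along with the barrier?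

In this pair the lower barrier in electronic energy above the separated molecules at ωB97M-V/def2-TZVP//B3LYP-D3(BJ)/def2-SVP in the gas phase goes with the longer C4-C3 distance at the transition state.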